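Start with what sits on and next to the reacting atoms, as drawn: `N#CC[C:3]#[N+:9][S-:2].CC[C:1](C=O)=[CH2:7]>>CC[C@:1]1(C=O)[S:2][N:9]=[C:3](CC#N)[CH2:7]1`. As drawn, from left to right, this step is a 1,3-dipolar cycloaddition of a nitrile sulfide to an alkene.

The left partner is the nitrile sulfide, a chain of three atoms: C3 triple-bonded to N9, and N9 singly bonded to S2, with the formal plus on N9 and the formal minus on S2. C3 carries a cyanomethyl group, so a methylene sits right next to it, and the cyano group comes behind that methylene. This cyano group is drawn unchanged on both sides. The right partner is the alkene, with its double bond between C1 and C7. C7 is a bare methylene end, with two hydrogens and no other group. C1 carries two groups, an ethyl group and a formyl group, and no hydrogen. The carbon of the formyl group is attached directly to C1, so its carbon-oxygen double bond stands next to the alkene.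

Two bonds form, each joining one end of the three-atom chain to one alkene carbon. C3-C7 forms, and S2-C1 forms in the same step. C3-N9 drops to a double bond. C7-C1 drops to a single bond. The nitrogen-sulfur link is drawn single on both sides. What is new in the product is a five-membered ring of S2, N9, C3, C7 and C1, with no formal charges. C3 now bears the ring double bond to N9 beside its cyanomethyl group, and C1 is a quaternary carbon holding S2, C7, the ethyl group and the formyl group, drawn with one defined configuration.

Gas phase, electronic energies, barriers from the complex of the two partners; the geometries come from B3LYP-D3(BJ)/def2-SVP. At B3LYP-D3(BJ)/def2-SVP the saddle point lies 0.5 kcal/mol below the separated molecules and above the complex to which they first bind, 9.1 kcal/mol below them: the barriers here count from that complex. The depth of the complex is no sharp number here: in a double-zeta basis close partners borrow each other's basis functions, and that lowers both the complex and the transition state by a few kcal/mol against the separated molecules. At B3LYP-D3(BJ)/def2-SVP this step's barrier is 8.6 kcal/mol, at ωB97M-V/def2-TZVP 11.9 kcal/mol: a move by +3.3 kcal/mol. The class's own record, 667 steps computed alike: a median move of +2.8 kcal/mol, eight of ten from +1.7 kcal/mol to +4.0 kcal/mol: this step lies inside that span. What to allow for on a next step of this class computed alike: 1.2 kcal/mol around the barrier at B3LYP-D3(BJ)/def2-SVP with the class's median added, as in eight of ten or more of these steps. For this step too the sum came within the allowance: 11.4 kcal/mol, 0.5 kcal/mol from its barrier at ωB97M-V/def2-TZVP; with nothing added the two barriers lie 3.3 kcal/mol apart; this step is itself among the 667 steps counted.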